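Look at the reactant `C[CH:1]([N:8](N)[C:5](CO)=[O:4])[CH3:9]` as drawn. N8 is an amide nitrogen that carries three things: an amino group, the acyl carbon C5 and the isopropyl carbon C1. C5 bears the carbonyl oxygen O4 and a hydroxymethyl group. C1 carries two methyl groups, and one of them is C9 with the hydrogen H9. The products are propene, `C[CH:1]=[CH2:9]`, and `N/[N:8]=[C:5](\CO)[OH:4]`, in which the former H9 sits on O4. To get from one drawing to the other, O4-H9 forms, while C9-H9 breaks and C1-N8 breaks. C1-C9 rises to a double bond, N8-C5 rises to a double bond, and C5-O4 drops to a single bond. The six reacting atoms make up a ring of six at the transition state.

What would one expect from the drawings alone? The forecaster reasoned that an amide nitrogen is a poor leaving group and that the product is the less stable tautomer of the hydrazide, so the barrier should be high. It reasoned that a secondary C1 could carry some positive charge, that the amino group on N8 would help the new carbon-nitrogen double bond, and that the amide oxygen should be fairly basic. The forecaster thought that these features would take something off the barrier. For the geometry, the forecaster pictured C1-N8 as heavily stretched, and it expected H9 to sit between C9 and O4. The forecaster concluded that the cleavage of C1-N8 would be further along than the formation of O4-H9.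

The RGD1 data set reports no path followed from this saddle point at a DFT level; it assigned the saddle point to this reaction with a trained classifier. The saddle point and the energies are the set's: electronic energies at B3LYP-D3/TZVP in the gas phase, each side as the set optimised it, each molecule on its own. Ours, at B3LYP-D3(BJ)/def2-SVP on the set's geometries, are the bond orders (Wiberg, IAO basis) and the IAO charges.

The optimised saddle point shows lengths of 1.30 Å for O4-H9 and 1.30 Å for C9-H9 and 2.27 Å for C1-N8 at the transition state. For the new bond to oxygen, the forecast of 1.30 Å for O4-H9 came out exactly right, which counts as a hit. The forecast of 2.15 Å for C1-N8 came out 0.12 Å too short, which counts as a hit.

How far has each bond come in this one picture? On the hydrogen's two bonds: O4-H9 stands at 44% of its change in bond order, and C9-H9 stands at 48% of its change in bond order. For the bond to nitrogen, C1-N8 stands at 68% of its change in bond order. Comparing cleavage at nitrogen with bond making at oxygen, the forecast that C1-N8 would be further along than O4-H9 at the transition state holds: at the transition state, O4-H9 is less advanced than C1-N8; by the shares of their change, 68% for C1-N8 and 44% for O4-H9. Over the whole ring, the three forming and breaking bonds have made 53% of their change in bond order on average, and this is a central transition state.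

How high is the climb? The calculation finds a barrier above the reactant that comes to 57.7 kcal/mol. As to that height, the blind forecast of 48.0 kcal/mol for the barrier came out 9.7 kcal/mol too low. Setting the two sides against each other yields a reaction energy that comes to 35.9 kcal/mol. For the way back, propene and its partner face a reverse barrier above the separate products that comes to 21.8 kcal/mol.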